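`C/[N+:1]([CH2-:6])=[CH:3]/[C:4](C)=O.C[CH:8]=[CH2:7]>>C[N:1]1[CH2:6][CH2:7][C@H:8](C)[C@H:3]1[C:4](C)=O`

`C/[N+:1]([CH2-:6])=[CH:3]/[C:4](C)=O.N#CC[CH:8]=[CH2:7]>>C[N:1]1[CH2:6][CH2:7][C@@H:8](CC#N)[C@@H:3]1[C:4](C)=O`

One class holds both reactions shown: taken from left to right as drawn, either one is a 1,3-dipolar cycloaddition of an azomethine ylide to an alkene.

The methyl member and the cyanomethyl member share one molecule on the left-hand side, the azomethine ylide `[CH2-:6]/[N+:1](C)=[CH:3]\[C:4](C)=O`: N1 bears a methyl group, carries the positive charge and is double-bonded to C3, C6 is a methylene end with the negative charge, and C3 bears an acetyl group through C4. Beside it stands an alkene, with a double bond between C8 and the terminal methylene carbon C7: `[CH2:7]=[CH:8]C` in the methyl member, `[CH2:7]=[CH:8]CC#N` in the cyanomethyl member. On the right-hand side each member has one product, a five-membered ring of N1, C6, C7, C8 and C3: `C[C:4](=O)[C@@H:3]1[C@@H:8](C)[CH2:7][CH2:6][N:1]1C` and `C[C:4](=O)[C@H:3]1[C@H:8](CC#N)[CH2:7][CH2:6][N:1]1C`. The new bonds are C3-C8 and C6-C7. C8-C7 drops to a single bond. The double bond at N1 is gone as well, and so are the formal charges on N1 and C6; no pair of atoms bonded on the left-hand side comes apart. The one changed group is the substituent on C8, and it stands on that atom on both sides: a methyl group in the methyl member, a cyanomethyl group in the cyanomethyl member, whose cyano group is attached through a methylene carbon and so stands one atom away from C8.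

At neither level is a structure relaxed again: reactants and products stand as optimised at B3LYP-D3(BJ)/def2-SVP; lower means further towards the negative; at 1.0 kcal/mol or less apart, two reaction energies are too close to call; both reaction energies are defined alike: the difference between the separate, relaxed molecules of the two sides, with the left-hand side subtracted; neither the kind of energy nor the medium changes: each number is an electronic reaction energy in the gas phase.

The methyl member's reaction energy at B3LYP/def2-SVP amounts to -43.3 kcal/mol, the cyanomethyl member's to -44.4 kcal/mol; the two differ by 1.1 kcal/mol, with the cyanomethyl member the lower.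

Taken at B3LYP-D3(BJ)/def2-SVP, the reaction energy is -51.2 kcal/mol in the methyl member's case and -53.4 kcal/mol in the cyanomethyl member's; the two differ by 2.2 kcal/mol, with the cyanomethyl member the lower.

Run the cyanomethyl member's reaction forwards and the methyl member's backwards, on paper: the energy of that exchange is the cyanomethyl member's reaction energy less the methyl member's.

The methyl member's reaction energy shifts by -7.9 kcal/mol between B3LYP/def2-SVP and B3LYP-D3(BJ)/def2-SVP; the cyanomethyl member's shifts by -9.0 kcal/mol: the difference goes from -1.1 kcal/mol to -2.2 kcal/mol, a change of 1.1 kcal/mol.

Within the class (603 counted pairs from 487 reactions), the median shift of a reaction energy is 7.7 kcal/mol in size, the median change of a difference 0.8 kcal/mol; eight in ten differences change by 1.4 kcal/mol or less; a lower member is named at B3LYP/def2-SVP in 487 pairs; at B3LYP-D3(BJ)/def2-SVP that member stays lower in 442, gives way in 2, and the call is too close in 43; this pair is one of the pairs counted for the class.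

For one more pair from the class, the difference at B3LYP-D3(BJ)/def2-SVP can be put equal to the one at B3LYP/def2-SVP, a rule that is off by 1.4 kcal/mol or less eight times out of ten; the lower member stays the lower in 442 of 487 pairs that can be ranked; a difference changes by 0.8 kcal/mol in the median, a reaction energy on its own shifts by 7.7 kcal/mol: at least twice as much; whether either level is right in itself, these counts do not say.

Held against that rule, this pair's difference changes by 1.1 kcal/mol, within the rule's 1.4 kcal/mol; the ranking is the same both times: the cyanomethyl member lies lower at B3LYP/def2-SVP and at B3LYP-D3(BJ)/def2-SVP.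

How often such an estimate holds was counted on some computed cases of the class; for further cases it may hold less often.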